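Exam question: through what transition state does `COC(=O)C[C:6]#[N+:5][N-:1][CH:7]=[CH2:8]>>COC(=O)C[C:6]1=[N:5][N:1]=[CH:7][CH2:8]1` pass, and where does the step end?

The one bond that has to form is C6-C8, and no bond breaks as drawn. Around the new bond the drawn structures rearrange: C6-N5 drops from a triple to a double bond, N1-C7 rises to a double bond, and C7-C8 drops to a single bond. N1-N5 is drawn single on both sides. The product ring has five atoms: C6, N5, N1, C7 and C8. In the reactant, N5 carries the positive formal charge and N1 the negative one. C6 bears a methylene group that links it to the methyl ester, while C8 is the bare methylene end of the vinyl group, attached to C7.

As drawn, from left to right, this step is a 1,5-electrocyclisation of an N-vinyl nitrile imine.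

The questions are now plain. How close are the two ring-closing carbons at the saddle point? How far have the bonds changed there? Does charge move between C6 and C8? How high is the climb, and where does the path finish?

The optimised structure has a C6-C8 distance of 2.41 Å at the transition state, and the new bond ends with a C6-C8 distance of 1.50 Å at the product end of the path. The charges are IAO charges and the bond orders are of Wiberg's kind, in the IAO basis, at B3LYP-D3(BJ)/def2-SVP. The new bond shows a C6-C8 bond order of 0.32 at the transition state, and C6-C8 has covered 25% of the way to its product bond order. Along the nitrogen chain, the calculation finds a C6-N5 bond order of 2.03 and an N1-N5 bond order of 1.36. On the vinyl side, the same structure has an N1-C7 bond order of 1.34 and a C7-C8 bond order of 1.58. The transition state is early, and the path runs in one stage.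

For the charges, take each atom at both points. C6 carries a charge of -0.03 e on C6 at the reactant end of the path and a charge of 0.04 e on C6 at the transition state. C8 carries a charge of -0.35 e on C8 at the reactant end of the path and a charge of -0.36 e on C8 at the transition state.

That leaves the energies. Barriers are counted from the reactant at its lowest located minimum; unless something else is named they are given in electronic energy, in the gas phase, at ωB97M-V/def2-TZVP//B3LYP-D3(BJ)/def2-SVP. The climb to the transition state comes out as a barrier of 13.1 kcal/mol in electronic energy above the reactant at its lowest located minimum at ωB97M-V/def2-TZVP//B3LYP-D3(BJ)/def2-SVP in the gas phase. The step ends in the ring with a -52.4 kcal/mol reaction energy in electronic energy between the separate, relaxed molecules of the two sides at ωB97M-V/def2-TZVP//B3LYP-D3(BJ)/def2-SVP in the gas phase.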